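`CO[C:4]1=[C:3](C2OCCO2)[CH2:2][S:7](=O)(=O)[CH2:1]1>>CO[C:4]([C:3](C1OCCO1)=[CH2:2])=[CH2:1].O=[S:7]=O`

`CO[C:4]1=[C:3](OC(C)C)[CH2:2][S:7](=O)(=O)[CH2:1]1>>CO[C:4]([C:3](OC(C)C)=[CH2:2])=[CH2:1].O=[S:7]=O`

Read from left to right, both reactions drawn here are of one class: each is a cheletropic loss of sulfur dioxide from a 3-sulfolene to a diene.

Shared core, for later me: the 1,3-dioxolan-2-yl member and the isopropoxy member both start from a five-membered ring of four carbons and one sulfur. S7 carries two oxygens and is bonded to the methylene carbons C1 and C2. C3 and C4 complete the ring and are joined by its double bond, and C4 carries a methoxy group in both members.

The bond changes are the same in both. C2-S7 and C1-S7 break. C3-C4 drops to a single bond, while C2-C3 and C4-C1 each rise to a double bond.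

The one thing changed is the group on C3. In the 1,3-dioxolan-2-yl member, C3 carries a saturated ring with two oxygens, attached through the carbon between those oxygens. In the isopropoxy member, C3 carries an oxygen bearing an isopropyl group. Neither breaking bond touches C3; the group stands next to C2, one end of C2-S7.

Products: sulfur dioxide, built from S7 and its two oxygens, and an open-chain diene with methylene ends C1 and C2, the methoxy group on C4 and the varied group on C3.

Both members' barriers are counted from the reactant at its lowest located minimum; the geometries come from the gas phase for both media; which barrier is the lower is said only for gaps over 1.0 kcal/mol; all barriers here are electronic energies from one level, B3LYP-D3(BJ)/def2-SVP.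

The barriers in the gas phase are 17.0 kcal/mol for the 1,3-dioxolan-2-yl member and 18.1 kcal/mol for the isopropoxy member: the two lie 1.1 kcal/mol apart, and the 1,3-dioxolan-2-yl member has the lower barrier.

The 1,3-dioxolan-2-yl member comes to a barrier of 17.7 kcal/mol in a conductor-like polarizable continuum model of toluene, the isopropoxy member to one of 18.1 kcal/mol; with 0.4 kcal/mol between the two, the barriers are too close to call.

The change from the gas phase to the conductor-like model of toluene moves the 1,3-dioxolan-2-yl member's barrier by +0.7 kcal/mol and the isopropoxy member's by 0.0 kcal/mol; the isopropoxy member's barrier less the 1,3-dioxolan-2-yl member's makes a gap of +1.1 kcal/mol before the change and of +0.4 kcal/mol after, a move of 0.7 kcal/mol.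

For the 397 pairs counted in this class, which 293 reactions make up, by size, the median move is 0.6 kcal/mol for a barrier and 0.4 kcal/mol for a gap, and eight gaps of ten move by 0.8 kcal/mol or less; among the 225 pairs with a called gap in the gas phase the order is the same in the conductor-like model of toluene for 197, the other way round for none and too close to call for 28; this pair is among those counted.

For a further pair of this class, carry the gap over from the gas phase to the conductor-like model of toluene unchanged and allow 0.8 kcal/mol, which covers eight cases of ten; against a gap's 0.4 kcal/mol, a barrier's own median move is 0.6 kcal/mol: more, but not twice as much; how true the continuum model is lies outside these numbers.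

With 0.7 kcal/mol, the move of this pair's gap lies within the allowance of 0.8 kcal/mol; and the order that is called in the gas phase cannot be called in the conductor-like model of toluene.

How often such an estimate holds was counted on some computed cases of the class; for further cases it may hold less often.

The gas-phase barriers are better taken from ωB97M-V/def2-TZVP, which on the same geometries gives 32.1 kcal/mol for the 1,3-dioxolan-2-yl member and 32.4 kcal/mol for the isopropoxy member.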